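Both reactants are methyl carbamates, `[CH3:8][O:6][C:5](=O)[NH:7]O` and `[CH3:8][O:6][C:5](=O)[NH:7]N`. In each, the carbonyl carbon C5 carries the ester oxygen O6, which bears the methyl carbon C8, and the nitrogen N7. The only change between the two sits directly on N7, an atom that takes part in two of the changing bonds: a hydroxy group in one member, an amino group in the other. The labelled reaction of the hydroxy member is `O=[C:5]([O:6][CH3:8])[NH:7]O>>O[NH:7][CH3:8].O=[C:5]=[O:6]`, that of the amino member `N[NH:7][C:5](=O)[O:6][CH3:8]>>N[NH:7][CH3:8].O=[C:5]=[O:6]`. Set beside the reactant, the products show that C8-N7 forms, C8-O6 breaks and N7-C5 breaks, which leaves carbon dioxide and a nitrogen-methylated product. The reacting atoms C5, O6, C8 and N7 form a ring of four atoms at the transition state.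

The forecaster reasoned that N7 acts as the nucleophile toward the methyl carbon and would take on positive character at the saddle point. It reasoned that an amino group withdraws less than a hydroxy group and would donate its lone pair more readily. The forecaster concluded that the amino-substituted nitrogen would stabilise the bridged arrangement better. A loosening of the bond between nitrogen and carbonyl carbon by the hydroxy group was thought to be of secondary weight. The amino member was therefore expected to have the lower barrier, by a moderate margin.

For the energies, barriers are counted from the reactant as the data set optimised it on its own; unless something else is named they are given in electronic energy, in the gas phase, at B3LYP-D3/TZVP. The energies are the RGD1 data set's own, at B3LYP-D3/TZVP; the set assigned each saddle point to its reaction with a trained classifier and reports no path followed from any of them at a DFT level; bond orders and charges are ours, at B3LYP-D3(BJ)/def2-SVP on the data set's geometries. On the ranking of the two members, the blind forecast that the amino member would have the lower barrier does not hold: the barrier in electronic energy at B3LYP-D3/TZVP in the gas phase (above the reactant as the data set optimised it on its own) for the hydroxy member, 62.8 kcal/mol, is lower than that for the amino member, 69.6 kcal/mol. As to the size of the difference: the blind forecast of 3.0 kcal/mol for the gap by which the amino member would lie below the other, both barriers taken in electronic energy at B3LYP-D3/TZVP in the gas phase (above the reactant as the data set optimised it on its own), came out 9.8 kcal/mol too large. From one member to the other, the barrier in electronic energy at B3LYP-D3/TZVP in the gas phase (above the reactant as the data set optimised it on its own) of the hydroxy member lies 6.8 kcal/mol below that of the amino member.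

The transition states come next, and here bond orders are Wiberg bond orders in the IAO basis and charges are IAO charges, at B3LYP-D3(BJ)/def2-SVP on the data set's geometries. The substituent stands on N7. The bonds to ask about are those at this atom, each set against the breaking bond at the methyl carbon. For the new bond to nitrogen, C8-O6 is further along than C8-N7 at the transition state of the hydroxy member, and at the transition state of the amino member, C8-N7 is less advanced than C8-O6. For the bond between nitrogen and carbonyl carbon, at the transition state of the hydroxy member, C8-O6 is further along than N7-C5, and C8-O6 is further along than N7-C5 at the transition state of the amino member. In the position of the saddle point between the two sides, the transition state is central in both members. Across geometry and charges of the four-atom ring, the two members are about the same in the C8-N7 distance, the C8-O6 distance, the N7-C5 distance, the charge on C8, the charge on O6 and the charge on C5, all at the transition state. The substituted atom itself stands apart: the charge on N7 at the transition state of the hydroxy member, -0.16 e, is more positive than that at the transition state of the amino member, -0.24 e. The product sides differ as well: the reaction energy in electronic energy at B3LYP-D3/TZVP in the gas phase (between the molecules of the two sides, each as the data set optimised it on its own) for the hydroxy member, -9.5 kcal/mol, is lower than that for the amino member, -0.6 kcal/mol.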